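Let us start with what is drawn. The diene `[CH2:4]=[CH:9]/[CH:1]=[CH:8]/C(F)(F)F` carries a trifluoromethyl group on C8, one of its two terminal carbons, while the other terminus, C4, is a plain methylene end. The alkene `N#C/[CH:6]=[CH:2]/C#N` has one cyano group on C6 and one on C2, placed trans across the double bond. C4-C6 forms and C8-C2 forms, so a six-membered carbocycle closes. In the product `N#C[C@H]1[C@H](C#N)CC=C[C@H]1C(F)(F)F` the carbon bearing the trifluoromethyl group is joined directly to a carbon bearing a cyano group.

What would one say with no computer at hand? The forecaster reasoned that the two cyano groups would make the alkene a very willing partner for this addition. It reasoned that the trifluoromethyl group would pull electron density out of the diene and work against that matching. The forecaster also thought that this group, placed on a bond-forming carbon, would get in the way at the saddle point. The barrier should then lie somewhat above that of an unsubstituted diene with such an alkene. For the reaction energy, the forecaster argued that trading two pi bonds for two sigma bonds should release a lot of energy, and that the substituents would temper this only slightly.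

Now we need a convention: unless something else is named, an energy here is an electronic energy at ωB97M-V/def2-TZVP on geometries from B3LYP-D3(BJ)/def2-SVP in the gas phase, and a barrier is counted from the separated molecules. For this saddle point we write on the board a barrier in electronic energy above the separated molecules at ωB97M-V/def2-TZVP//B3LYP-D3(BJ)/def2-SVP in the gas phase that comes to 18.4 kcal/mol. On the height, the blind forecast of 18.0 kcal/mol for the barrier in electronic energy above the separated molecules at ωB97M-V/def2-TZVP//B3LYP-D3(BJ)/def2-SVP in the gas phase was 0.4 kcal/mol too low, which counts as a hit. Across the whole step the calculation finds a reaction energy of -46.7 kcal/mol in electronic energy between the separate, relaxed molecules of the two sides at ωB97M-V/def2-TZVP//B3LYP-D3(BJ)/def2-SVP in the gas phase. The blind forecast of -38.0 kcal/mol for the reaction energy in electronic energy between the separate, relaxed molecules of the two sides at ωB97M-V/def2-TZVP//B3LYP-D3(BJ)/def2-SVP in the gas phase was 8.7 kcal/mol too high.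

From where do we count? The two partners can form a complex, and from that zero we obtain a barrier in electronic energy above the complex of the two partners at ωB97M-V/def2-TZVP//B3LYP-D3(BJ)/def2-SVP in the gas phase that comes to 20.5 kcal/mol. At the geometry's own level, counted from the complex of the two partners the barrier in electronic energy at B3LYP-D3(BJ)/def2-SVP in the gas phase is 4.3 kcal/mol higher than counted from the separated molecules. The depth of the complex is no sharp number here: in a double-zeta basis close partners borrow each other's basis functions, and that lowers both the complex and the transition state by a few kcal/mol against the separated molecules.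

Next we keep the geometries and change the level: on the geometries optimised at B3LYP-D3(BJ)/def2-SVP, the saddle point's and those of the minima on both sides, the barrier in electronic energy above the separated molecules in the gas phase comes to 12.0 kcal/mol at B3LYP-D3(BJ)/def2-SVP, 15.7 kcal/mol at M06-2X/6-311+G(d,p), 10.0 kcal/mol at PBE0-D3(BJ)/def2-SVP, 20.0 kcal/mol at ωB97X-D/def2-TZVP and 18.4 kcal/mol at ωB97M-V/def2-TZVP. Taking the shifts one at a time, set against B3LYP-D3(BJ)/def2-SVP, PBE0-D3(BJ)/def2-SVP//B3LYP-D3(BJ)/def2-SVP lowers the barrier, counted from the separated molecules, by 2.0 kcal/mol, both in electronic energy in the gas phase. Then set against B3LYP-D3(BJ)/def2-SVP, M06-2X/6-311+G(d,p)//B3LYP-D3(BJ)/def2-SVP raises the barrier, counted from the separated molecules, by 3.7 kcal/mol, both in electronic energy in the gas phase. And finally set against B3LYP-D3(BJ)/def2-SVP, ωB97X-D/def2-TZVP//B3LYP-D3(BJ)/def2-SVP raises the barrier, counted from the separated molecules, by 8.1 kcal/mol, both in electronic energy in the gas phase.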